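Handed `C[S:8][O:9][C@H:3](C)[C:5]#[C:2]CC#N>>C[S@:8](=[O:9])[C:2](CC#N)=[C:5]=[CH:3]C`, the forecaster reasoned that nothing here would need activating beforehand. The step drawn here, read from left to right, is a [2,3]-sigmatropic rearrangement of a propargylic sulfenate to an allenyl sulfoxide. What can you read off the drawing for yourself? On the left you have a sulfur with a methyl group, joined to O9; O9 is joined to C3, and C3 carries a methyl group and a hydrogen. C3 is joined to the alkyne carbon C5, C5 is triple-bonded to C2, and C2 carries the cyanomethyl arm. On the right S8 holds the oxygen as a sulfoxide, and C2, C5 and C3 make up the allene. Which bonds have to change? C2-S8 forms and C3-O9 breaks. C5-C3 rises to a double bond, O9-S8 rises to a double bond, and C2-C5 is drawn triple on the left and double on the right. At the transition state the reacting atoms form a ring of five atoms.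

What did the forecaster make of that? The forecaster argued that the electrons would move around such a ring in a single event. It concluded that the climb should be an easy one. And where on the path would the saddle point lie? The forecaster reasoned that a weak sulfur-oxygen single bond would give way to a strong sulfoxide bond. It inferred that this trade should pull the step hard toward the product. From that pull the forecaster concluded that the transition state would be early. The forecaster pictured C3-O9 as only moderately stretched at that point, and it pictured C2-S8 as a contact that would still be long.

You now have the whole forecast, so turn to the calculation. Here the level is ωB97M-V/def2-TZVP//B3LYP-D3(BJ)/def2-SVP in the gas phase, energies are told in free energy (low modes after Grimme, 1 atm) and a barrier is measured from the reactant at its lowest located minimum, save where something else is named. How high is the climb? The calculation arrives at a barrier of 19.4 kcal/mol in free energy (low modes after Grimme, 1 atm) above the reactant at its lowest located minimum at ωB97M-V/def2-TZVP//B3LYP-D3(BJ)/def2-SVP in the gas phase. The blind forecast of 15.0 kcal/mol for the barrier in free energy (low modes after Grimme, 1 atm) above the reactant at its lowest located minimum at ωB97M-V/def2-TZVP//B3LYP-D3(BJ)/def2-SVP in the gas phase turned out 4.4 kcal/mol too low. For the step as a whole it has a -4.2 kcal/mol reaction energy in free energy (low modes after Grimme, 1 atm) between the reactant and the product, each at its lowest located minimum at ωB97M-V/def2-TZVP//B3LYP-D3(BJ)/def2-SVP in the gas phase.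

What about the geometry? Start with the carbon-oxygen bond that has to break: the optimised structures have a C3-O9 distance of 1.43 Å at the reactant end of the path and a C3-O9 distance of 1.87 Å at the transition state. The forecast of 1.95 Å for C3-O9 turned out 0.08 Å too long, which counts as a hit. On the forming side, the saddle point has a C2-S8 distance of 2.27 Å. The forecast of 2.45 Å for C2-S8 turned out 0.18 Å too long. The same bond ends with a C2-S8 distance of 1.86 Å at the product end of the path.

Next, how is the electron count shared out, and how far have the bonds come? The charges are IAO charges and the bond orders are of Wiberg's kind, in the IAO basis, at B3LYP-D3(BJ)/def2-SVP. Look at the sulfur of the ring, where the calculation sets 0.32 e on S8 at the reactant end of the path beside 0.69 e on S8 at the transition state. Its oxygen neighbour has -0.50 e on O9 at the reactant end of the path beside -0.66 e on O9 at the transition state. And the three bonds that carry the rest of the change? The saddle point has a C5-C3 bond order of 1.36, an O9-S8 bond order of 1.10 and a C2-C5 bond order of 2.30. For the two bonds you named from the drawing, it has a C2-S8 bond order of 0.42 and a C3-O9 bond order of 0.48. C2-S8 has made 53% of its change in bond order, and C3-O9 has made 49% of its change in bond order. The two forming and breaking bonds have made 51% of their change in bond order on average, with a synchronicity of 0.96 at the transition state. Along the path the bonds change in one stage, and along the path C2-S8 and C3-O9 change together.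

Where does all this leave the saddle point on the path? The blind forecast that the transition state would be early does not hold: the saddle point is central.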